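In the reaction drawn as `C[C:1](=[CH2:4])[O:3][CH2:6][C:7]#[C:5]c1ccoc1>>C[C:1]([CH2:4][C:5](c1ccoc1)=[C:7]=[CH2:6])=[O:3]`, C5 is an alkyne carbon bearing a 3-furyl ring directly. C7, at the other end of that triple bond, is joined through the methylene C6 to O3, and O3 sits on C1, which carries a methyl group and the terminal C4. The second member, `[CH2:4]=[C:1](C)[O:3][CH2:6][C:7]#[C:5]CC(=O)OC`, differs in one group alone: C5 bears a (methoxycarbonyl)methyl group, with a methylene between C5 and the ester group. In both members C4-C5 forms and O3-C6 breaks, with the reacting atoms in a ring of six atoms at the transition state. C1-O3 rises to a double bond and C4-C1 drops to a single bond. C6-C7 rises to a double bond, and the triple bond between C7 and C5 becomes a cumulated double bond. The varied group thus sits on an atom that gains a bond.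

The forecaster reasoned that the methylene would insulate the ester group from C5 and leave an ordinary alkyl substituent. The forecaster reasoned that the furyl ring would spread developing charge and radical character at C5 and C7 over its pi system. It judged that this gain at the transition state would outweigh the conjugation given up from the reactant. The forecaster concluded that the 3-furyl member should have the lower barrier. The forecaster guessed a gap of the size usual between aryl and alkyl groups on such a carbon.

Energies are given in electronic energy at ωB97M-V/def2-TZVP//B3LYP-D3(BJ)/def2-SVP in the gas phase and a barrier is counted from the reactant at its lowest located minimum, unless something else is named. The blind forecast that the 3-furyl member would have the lower barrier does not hold: the barrier in electronic energy above the reactant at its lowest located minimum at ωB97M-V/def2-TZVP//B3LYP-D3(BJ)/def2-SVP in the gas phase for the 3-furyl member, 32.7 kcal/mol, is higher than that for the (methoxycarbonyl)methyl member, 30.1 kcal/mol. On the size of the gap, the blind forecast of 1.5 kcal/mol for the gap by which the 3-furyl member would lie below the other, both barriers taken in electronic energy above the reactant at its lowest located minimum at ωB97M-V/def2-TZVP//B3LYP-D3(BJ)/def2-SVP in the gas phase, came out 4.1 kcal/mol too large. In the calculation, the barrier in electronic energy above the reactant at its lowest located minimum at ωB97M-V/def2-TZVP//B3LYP-D3(BJ)/def2-SVP in the gas phase of the 3-furyl member lies 2.6 kcal/mol above that of the (methoxycarbonyl)methyl member.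

The bond to ask about next is C4-C5, the one that reaches the varied carbon. C4-C5 at the transition state of the (methoxycarbonyl)methyl member, 2.10 Å, is shorter than that bond at the transition state of the 3-furyl member, 2.16 Å. For the other drawn bond, O3-C6 at the transition state of the 3-furyl member, 1.76 Å, is longer than that bond at the transition state of the (methoxycarbonyl)methyl member, 1.72 Å. By bond order is meant the Wiberg bond order in the IAO basis, at B3LYP-D3(BJ)/def2-SVP. Counted in that way, the two members are about the same in the share of its change in bond order that C4-C5 has made and the share of its change in bond order that O3-C6 has made, all at the transition state. C4-C5 and O3-C6 are about equally far along at the transition state of the (methoxycarbonyl)methyl member. As for the position on the path, the transition state is early in both members.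

The step ends at `[CH2:6]=[C:7]=[C:5]([CH2:4][C:1](C)=[O:3])c1ccoc1` and `[CH2:6]=[C:7]=[C:5]([CH2:4][C:1](C)=[O:3])CC(=O)OC`, each with a ketone at C1 and the cumulated carbons C5, C7 and C6. Between these end points, the reaction energy in electronic energy between the reactant and the product, each at its lowest located minimum at ωB97M-V/def2-TZVP//B3LYP-D3(BJ)/def2-SVP in the gas phase for the (methoxycarbonyl)methyl member, -26.0 kcal/mol, is lower than that for the 3-furyl member, -24.0 kcal/mol. Finally, the barrier in electronic energy above the reactant at its lowest located minimum at B3LYP-D3(BJ)/def2-SVP in the gas phase for the (methoxycarbonyl)methyl member, 25.3 kcal/mol, is lower than that for the 3-furyl member, 28.2 kcal/mol.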